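`C=[C:1](O)[C@H:7](O)[C:6](C)=[C:9]=O`

The forecaster thought first of a carbon shift over three atoms, with C1 expected to bridge C7 and C9 through two partial bonds at once. The forecaster reasoned that such a shift should be costly, and it reasoned that the orbitals would give the migrating carbon no strong help. Against that cost, the forecaster argued that the ketene carbon C9 should take up an incoming carbon readily. It thought that the hydroxyl group on C7 could push electron density toward C6 as C1-C7 loosened. The forecaster pictured a polarised saddle point, with positive character expected on C7. It reasoned that the hydroxyl and methylene groups on C1 would spread charge over the migrating fragment. The forecaster judged that the product should be the more stable side, and it expected that stability to keep the barrier below the worst cases of its kind. From the same stability the forecaster inferred that the saddle point would not come late. The forecaster pictured both partial bonds as long, with C1 expected to sit roughly equally distant from C7 and C9. The forecaster concluded that the saddle point would be central, and it guessed that C9-C1 would be the longer of the two partial bonds.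

Now the structures as drawn. The reactant is `C=[C:1](O)[C@H:7](O)[C:6](C)=[C:9]=O`. In it C1, the enol carbon that carries a hydroxyl group and a terminal methylene, is bonded to C7. C7 carries a hydrogen and a hydroxyl group and is bonded to C6. C6 bears a methyl group and is doubly bonded to the ketene carbon C9. The product is `C=[C:1](O)[C:9](=O)/[C:6](C)=[CH:7]\O`. Between the two pictures C1-C7 breaks and C9-C1 forms. C9-C6 drops to a single bond, and C6-C7 rises to a double bond. C9 is a ketone carbon in the product, and C7 is an enol carbon. At the saddle point the four reacting atoms C1, C7, C6 and C9 make up a four-membered ring.

What does that ring look like in the calculation? It shows C1-C7 at 1.89 Å and C9-C1 at 1.77 Å at the transition state. The guess that C9-C1 would be the longer of the two partial bonds does not hold. For what comes next, bond orders are Wiberg bond orders in the IAO basis and charges are IAO charges, at B3LYP-D3(BJ)/def2-SVP on the data set's geometries. The two partial bonds to the migrating carbon come out with a bond order of 0.51 for C1-C7 at the transition state and a bond order of 0.58 for C9-C1. The two backbone bonds of the ring have a bond order of 1.42 for C9-C6 and a bond order of 1.13 for C6-C7. On how far each bond to C1 has changed: C1-C7 has made 48% of its change in bond order, and C9-C1 has made 61% of its change in bond order. As an average, the two forming and breaking bonds have made 54% of their change in bond order on average. On the question of polarisation, the calculation gives C7 with a charge of 0.15 e, C9 with a charge of 0.32 e and C1 with a charge of 0.13 e.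

How high is the climb? A word on conventions: energies are given in electronic energy at B3LYP-D3/TZVP in the gas phase, unless something else is named, and a barrier is counted from the reactant as the data set optimised it on its own. The RGD1 data set reports no path followed from this saddle point at a DFT level; it assigned the saddle point to this reaction with a trained classifier; the energies, at B3LYP-D3/TZVP, are the set's own, and the bond orders and charges are ours, at B3LYP-D3(BJ)/def2-SVP on the set's geometries. The data set lists this step in the opposite direction: the side told here as the reactant is the one that it lists as the product, and the barrier told here is counted from the data set's own energies of the saddle point and of that side. The calculation gives a barrier in electronic energy at B3LYP-D3/TZVP in the gas phase (above the reactant as the data set optimised it on its own) that comes to 50.9 kcal/mol. Between the two sides it gives a reaction energy of -15.7 kcal/mol in electronic energy at B3LYP-D3/TZVP in the gas phase (between the molecules of the two sides, each as the data set optimised it on its own). The way back has a 66.6 kcal/mol reverse barrier in electronic energy at B3LYP-D3/TZVP in the gas phase (above the product as the data set optimised it on its own).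

Now the verdicts, item by item. On the barrier: the blind forecast of 30.0 kcal/mol for the barrier in electronic energy at B3LYP-D3/TZVP in the gas phase (above the reactant as the data set optimised it on its own) was 20.9 kcal/mol too low. On the place of the saddle point between the two sides: the blind forecast that the transition state would be central holds: the transition state is central. On the breaking bond: the blind forecast of 2.10 Å for C1-C7 at the transition state was 0.21 Å too long. On the forming bond: the forecast of 2.20 Å for C9-C1 was 0.43 Å too long.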